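One bond has to be made and two have to be broken in `O=[C:5]([N:3]=[N+:2]=[N-:8])[c:4]1ccc(OC(F)(F)F)cc1>>[N:8]#[N:2].O=[C:5]=[N:3][c:4]1ccc(OC(F)(F)F)cc1`: C4-N3 forms, C4-C5 breaks and N3-N2 breaks. Read the left side atom by atom. C5 is the carbonyl carbon, and as drawn it has three neighbours: the oxygen, the ring carbon C4 and the azide nitrogen N3. The azide is a chain of three nitrogens, N3, N2 and N8, with a formal plus charge on N2 and a formal minus charge on N8. This is an acyl azide, the starting material of a Curtius rearrangement. On the right side stand two molecules. N2 and N8 leave as dinitrogen, `N#N`, and the rest is the aryl isocyanate `O=[C:5]=[N:3][c:4]1ccc(OC(F)(F)F)cc1`, in which N3 carries the ring through C4 and is double-bonded to C5.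

What does that ask of each atom? N3 gives up N2 and takes on C4 in its place. C5 gives up C4 and keeps its oxygen, and C5-N3 rises to a double bond. N2-N8 rises to a triple bond, and no formal charge remains on either atom. In short, the aryl group shifts from C5 to N3 and dinitrogen leaves. The ring keeps its six carbons, and the trifluoromethoxy group stands para to C4 on both sides of the arrow; no bond changes there. The calculation treats all of this as a single step with one saddle point, and the question for anyone planning the reaction is how high that saddle point stands.

Each number in a solvent rests on single points at the gas-phase geometries, in electronic energy at B3LYP-D3(BJ)/def2-SVP, and is set against the gas phase; the barrier is counted from the minimum at the reactant end of the path; up to 0.5 kcal/mol counts as about the same. The calculation gives this step a barrier of 41.2 kcal/mol in the gas phase. The ring carbon C4 is bonded to C5 on the left of the arrow and to N3 on the right. In acetonitrile the conductor-like model lowers the barrier by 2.3 kcal/mol and SMD lowers it by 1.8 kcal/mol. The carbonyl oxygen stays on C5 on both sides of the arrow. In toluene the conductor-like model lowers the barrier by 1.3 kcal/mol and SMD lowers it by 0.7 kcal/mol. N8 keeps N2 as its one neighbour on both sides of the arrow. Acetonitrile leaves the barrier 1.0 kcal/mol below where toluene leaves it, both in the conductor-like model. The charges are IAO charges. The labelled atoms are the ring carbon C4, the carbonyl carbon C5 and the three azide nitrogens N3, N2 and N8; at them C4-N3 forms, C4-C5 breaks, N3-N2 breaks, C5-N3 rises to a double bond and N2-N8 rises to a triple bond. The labelled atoms bear 0.39 e less charge, whatever its sign, at the transition state than at the reactant end of the path. Take 100 steps computed alike whose labelled atoms bear over 0.10 e less charge, signs aside, at the transition state: acetonitrile in the conductor-like model lowers the barrier in 31 of them, leaves it about the same in 36 and raises it in 33; this step is among the 31 with the lower barrier; in SMD acetonitrile lowers this step's barrier. This step's gas-phase barrier is better taken from ωB97M-V/def2-TZVP, which on the same geometries gives 32.1 kcal/mol.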